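`O=c1o[cH:3][cH:6][cH:1][cH:8]1.Cc1ccc([CH:5]=[CH2:9])cc1>>Cc1ccc([C@H:5]2[C@@H:8]3C(=O)O[C@@H:3]([CH:6]=[CH:1]3)[CH2:9]2)cc1`

`O=c1o[cH:3][cH:6][cH:1][cH:8]1.c1csc([CH:5]=[CH2:9])n1>>O=C1O[C@@H:3]2[CH:6]=[CH:1][C@H:8]1[C@@H:5](c1nccs1)[CH2:9]2`

The two reactions shown share their class: either one, taken from left to right as drawn, is a Diels-Alder reaction of a 2-pyrone with an alkene.

One change separates the two: the group on C5. The 4-methylphenyl member has a benzene ring there, with a methyl group para to the point of attachment. The thiazol-2-yl member has a five-membered ring holding nitrogen and sulfur, attached through the ring carbon between those two atoms.

Left-hand side of each reaction: the pyrone and a terminal alkene, as separate molecules. Note the alkene carbons: C5 carries the group and C9 is the methylene end. Right-hand side: one bicyclic lactone, a six-membered carbon ring spanned by a lactone bridge.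

Bond changes, the same for both members. Two bonds form, C8-C5 and C3-C9. No atom pair loses its connection outright. C5-C9 drops to a single bond. C6-C3 and C8-C1 each drop to a single bond too, and C1-C6 rises to a double bond.

Where the group sits: directly on C5 on both sides, so on an atom whose bonds change. On the left, C5 is double-bonded to C9. On the right, C5 is bonded to C8 and C9, which both stand next to it, with C3, C6 and C1 further off.

A reaction energy is, for both members, the difference between the separate, relaxed molecules of the two sides, left-hand side subtracted from right-hand side; lower means further towards the negative; at 1.0 kcal/mol or less apart, two reaction energies are too close to call; the same structures, those optimised at B3LYP-D3(BJ)/def2-SVP, are used at both levels; neither the kind of energy nor the medium changes: each number is an electronic reaction energy in the gas phase.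

For the reaction energy at B3LYP/def2-SVP the calculation returns -13.6 kcal/mol for the 4-methylphenyl member and -14.8 kcal/mol for the thiazol-2-yl member; the thiazol-2-yl member's reaction energy is the lower of the two, by 1.2 kcal/mol.

The 4-methylphenyl member's reaction energy at B3LYP-D3(BJ)/def2-SVP amounts to -23.3 kcal/mol, the thiazol-2-yl member's to -24.3 kcal/mol; neither is named as the lower, since 1.0 kcal/mol is too close to call.

On paper, the thiazol-2-yl member's reaction forwards and the 4-methylphenyl member's backwards add up to an exchange, whose energy is the thiazol-2-yl member's reaction energy less the 4-methylphenyl member's.

Between B3LYP/def2-SVP and B3LYP-D3(BJ)/def2-SVP the shifts in reaction energy are -9.7 kcal/mol for the 4-methylphenyl member, -9.5 kcal/mol for the thiazol-2-yl member; with its sign, the difference is -1.2 kcal/mol before and -1.0 kcal/mol after the change, 0.2 kcal/mol apart.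

The count for this class covers 178 pairs built from 125 reactions: the median shift of a reaction energy is 9.7 kcal/mol in size, the median change of a difference 0.7 kcal/mol; eight in ten differences change by 1.2 kcal/mol or less; ranking is possible at B3LYP/def2-SVP for 131 pairs: at B3LYP-D3(BJ)/def2-SVP the ranking comes out the same in 112, opposite in none, too close to call in 19; that count includes this pair.

Given a further pair from this class, the difference at B3LYP-D3(BJ)/def2-SVP can be put equal to the one at B3LYP/def2-SVP, a rule that is off by 1.2 kcal/mol or less eight times out of ten; of the 131 ranked pairs the ranking survives in 112; single reaction energies are shifted at least twice as much, 9.7 kcal/mol against 0.7 kcal/mol in the median; whether either level is right in itself, these counts do not say.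

Carried over unchanged, this pair's difference would be off by 0.2 kcal/mol, within the 1.2 kcal/mol allowed; at B3LYP/def2-SVP the lower reaction energy belongs to the thiazol-2-yl member; at B3LYP-D3(BJ)/def2-SVP the call is too close.

How often such an estimate holds was counted on some computed cases of the class; for further cases it may hold less often.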